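Bonds to make and break in `O=C(C(F)(F)F)[C:9]1=[CH:7][CH2:4][S:5][CH:8]=[CH:6]1>>O=C(C(F)(F)F)/[C:9]([CH:7]=[CH2:4])=[CH:6]/[CH:8]=[S:5]`: S5-C4 is the one connection that goes, and every other change is a shift of double bonds. The step drawn here, read from left to right, is a six-electron ring opening of a 2H-thiopyran, in which the bond from sulfur to the saturated ring carbon breaks, to an open-chain thiocarbonyl compound with a cis middle double bond. Left side, `O=C([C:9]1=[CH:7][CH2:4][S:5][CH:8]=[CH:6]1)C(F)(F)F`: a six-membered ring holding one sulfur atom and two carbon-carbon double bonds, with a ketone attached to the ring. C9 is the ring carbon that carries this ketone, and the ketone's other substituent is a trifluoromethyl group. C4 is a methylene carbon, bonded to S5 and C7. Right side, `[CH2:4]=[CH:7]/[C:9](=[CH:6]\[CH:8]=[S:5])C(=O)C(F)(F)F`: an open chain with the ketone on a branch point, a thiocarbonyl at one end and a vinyl group on the branch. At the sulfur end, S5-C8 rises to a double bond, which gives the thiocarbonyl, and S5 keeps C8 as its one neighbour. Next along the chain, C6-C8 drops to a single bond and C9-C6 rises to a double bond; that one is the cis middle double bond. On the other side of C9, C7-C9 drops to a single bond and C4-C7 rises to a double bond. C4 keeps its two hydrogens and becomes the methylene end of the vinyl group. For both reaction energies the reactant side's energy is taken off the product side's: a difference between the reactant and the product, each at its lowest located minimum; throughout this class one molecule becomes another; a single level serves throughout, B3LYP-D3(BJ)/def2-SVP in the gas phase, for geometries and harmonic frequencies too; 298.15 K, every species an ideal gas at 1 atm. The electronic reaction energy of this step, 20.5 kcal/mol, becomes 18.2 kcal/mol in free energy: the correction amounts to -2.3 kcal/mol. -1.8 kcal/mol is the entropy term by itself: with the count of molecules unchanged, translation carries over and rotation nearly so; zero-point energy and thermal enthalpy make up the other -0.5 kcal/mol of the correction. Over 14,077 computed steps of every class in which one molecule becomes another (up to 26 non-hydrogen atoms), around a median of 0.0 kcal/mol, four in five of the corrections lie from -1.7 kcal/mol to +2.8 kcal/mol; so a step of no known class is estimated by its electronic reaction energy unchanged, with 2.8 kcal/mol as the margin. Counting this class alone, 290 steps give a median correction of -2.8 kcal/mol, four in five between -3.5 kcal/mol and -2.0 kcal/mol; this step's own correction lies inside that range. The finer rule puts the reaction energy in free energy of a further step of the class at its electronic reaction energy less 2.8 kcal/mol, margin 0.8 kcal/mol, as far as that range reaches from the median; such a margin covers the correction alone and says nothing of how accurate either reaction energy is. On this step the coarser rule adds nothing: 20.5 kcal/mol against 18.2 kcal/mol computed, 2.3 kcal/mol apart, inside the coarser rule's margin of 2.8 kcal/mol. By the class's median, 20.5 kcal/mol less 2.8 kcal/mol, the estimate for this step is 17.7 kcal/mol: a gap of 0.5 kcal/mol to the computed 18.2 kcal/mol, inside the class's margin of 0.8 kcal/mol; on this step the class's rule is the closer of the two.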